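On the left of `c1(NC)c(cccc1)C(N/N=C/c1c2ccccc2cc[c:5]1[O-:3])=O.C[CH2:2][Br:9]>>c1c[c:5]([O:3][CH2:2]C)c(c2c1cccc2)/C=N/NC(=O)c1c(NC)cccc1.[Br-:9]`, the anionic oxygen O3 is bonded to the ring carbon C5, and the ring carbon next to C5 bears the side chain with its carbon-nitrogen double bond. The other reacting atom, C2 of the bromoethane, holds a methyl group, two hydrogens and Br9. In kind, the step is a halide displacement at carbon by an aryloxide. One bond forms, O3-C2, and one breaks, C2-Br9. In the product O3 carries an ethyl group, C2 and Br9 are no longer bonded, and Br9 is a bromide ion; the ring and the side chain stand as drawn on the left.

In what comes next, bond orders (Wiberg) and charges stem from GFN2-xTB. Three questions arise from these drawings. How long are O3-C2 and C2-Br9 at the transition state, and what are their bond orders there? Which partner gives up charge, and which takes it up? How high is the barrier?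

The C2-Br9 bond of the reactant serves as the reference: the computation gives C2-Br9 measuring 1.98 Å at the path's reactant end. The saddle point shows 2.05 Å for O3-C2 and 2.45 Å for C2-Br9 in the transition structure. The product has O3-C2 at 1.44 Å in the path's last minimum. Bond orders belong beside these lengths, and the saddle point has O3-C2 with a bond order of 0.31 in the transition state and C2-Br9 with a bond order of 0.53. The link from the reacting oxygen to the ring appears in that structure as C5-O3 with a bond order of 1.39. As for the partners, the substrate has given up charge at the transition state, and the bromoethane has taken up charge at the saddle point.

The remaining question is the height of this saddle point. The energies and structures were produced by OrbMol v2 (a neural network potential). For the energies, barriers count from the two partners' complex, as gas-phase free energy (298 K, 1 atm, low modes after Grimme), where nothing else is named. The calculation gives the step an 18.9 kcal/mol barrier. A single initial conformer stands behind the barrier. The potential mimics ωB97M-V with def2-TZVPD.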